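Start with the bonds in `CCC[C:9]#[N+:1][N-:8]/[C:5](C)=[N:7]/C(C)C>>CCC[c:9]1[n:1][n:8][c:5](C)[n:7]1C(C)C`: C9-N7 forms, and nothing drawn breaks. Other bonds have to adjust as well. N8-C5 gains double-bond character, C5-N7 drops to a single bond, and C9-N1, triple as drawn in the reactant, ends up as a ring bond of the product. The drawing also tells us what the atoms carry: C9 has the propyl chain, C5 a methyl group and N7 the isopropyl group. N1 bears a formal positive charge and N8 a formal negative one. The product is a five-membered ring with no formal charges.

The step drawn here, read from left to right, is a ring closure of an N-imidoyl nitrile imine to a 4H-1,2,4-triazole.

A sceptic has two things to ask here. How high is the saddle point on the way to that ring? And when somebody says "the barrier", which number is meant, given that one saddle point can be quoted in several kinds of energy?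

The reference has to be fixed before any number: energies are given in electronic energy at ωB97M-V/def2-TZVP//B3LYP-D3(BJ)/def2-SVP in the gas phase and a barrier is counted from the reactant at its lowest located minimum, unless something else is named. For this ring closure the calculation arrives at a barrier that comes to 3.8 kcal/mol above the reactant at its lowest located minimum, in electronic energy at ωB97M-V/def2-TZVP//B3LYP-D3(BJ)/def2-SVP in the gas phase.

Is that bare number the whole matter? Molecules vibrate, at the reactant and at the saddle point alike, and the next thing to know is what the zero-point term does. Counting it, the step has a barrier that comes to 3.2 kcal/mol above the reactant at its lowest located minimum, in electronic energy with zero-point energy at ωB97M-V/def2-TZVP//B3LYP-D3(BJ)/def2-SVP in the gas phase. What about the thermal terms? Enthalpy gives a barrier that comes to 2.8 kcal/mol above the reactant at its lowest located minimum, in enthalpy at ωB97M-V/def2-TZVP//B3LYP-D3(BJ)/def2-SVP in the gas phase. Free energy is the next kind to check, and here the calculation has a barrier that comes to 4.5 kcal/mol above the reactant at its lowest located minimum, in free energy (harmonic, 1 atm) at ωB97M-V/def2-TZVP//B3LYP-D3(BJ)/def2-SVP in the gas phase.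

That figure trusts the harmonic picture for every vibration, the softest ones included, and a careful reader wants to see it tested. The treatment of low modes after Grimme gives each vibration an entropy between that of a harmonic oscillator and that of a free rotor, the closer to the rotor the softer the vibration, while zero-point energy and enthalpy stay harmonic. That treatment brings a barrier that comes to 3.9 kcal/mol above the reactant at its lowest located minimum, in free energy (low modes after Grimme, 1 atm) at ωB97M-V/def2-TZVP//B3LYP-D3(BJ)/def2-SVP in the gas phase.

One question is still open on the kind of energy: does the standard state matter? The molar standard state gives a barrier that comes to 4.5 kcal/mol above the reactant at its lowest located minimum, in free energy (harmonic, 1 M) at ωB97M-V/def2-TZVP//B3LYP-D3(BJ)/def2-SVP in the gas phase. With the low modes after Grimme, it gives a barrier that comes to 3.9 kcal/mol above the reactant at its lowest located minimum, in free energy (low modes after Grimme, 1 M) at ωB97M-V/def2-TZVP//B3LYP-D3(BJ)/def2-SVP in the gas phase.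

Where does the step lead, and what does each level say about it? The step ends with a reaction energy of -60.5 kcal/mol between the minima at the two ends of the path, in electronic energy at ωB97M-V/def2-TZVP//B3LYP-D3(BJ)/def2-SVP in the gas phase. The same minima carry a reaction energy of -53.3 kcal/mol between the minima at the two ends of the path, in electronic energy at B3LYP-D3(BJ)/def2-SVP in the gas phase.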